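Isopropyl member: `CC(C)[C:6]([O:7][CH2:8][CH:1]=[CH2:5])=[S:9]>>CC(C)[C:6](=[O:7])[S:9][CH2:5][CH:1]=[CH2:8]`

4-methoxyphenyl member: `COc1ccc([C:6]([O:7][CH2:8][CH:1]=[CH2:5])=[S:9])cc1>>COc1ccc([C:6](=[O:7])[S:9][CH2:5][CH:1]=[CH2:8])cc1`

One class holds both reactions shown: taken from left to right as drawn, either one is a [3,3] rearrangement of an O-allylic thiono compound to the S-allylic thiolo compound, drawn as one step.

Same in both reactions: the six atoms C6, O7, S9, C8, C1 and C5 and the way they are joined on each side. Left-hand side: C6 carries O7 and S9, and O7 holds a three-carbon allyl chain through its methylene carbon C8, with C1 in the middle and C5 at the terminal methylene end. Right-hand side: the same chain, now on S9 through C5, with C8 as the terminal end. The bonds that differ, for both members alike: S9-C5 is a new bond that the right-hand side has and the left-hand side lacks, and O7-C8 is lost. C6-O7 rises to a double bond, S9-C6 drops to a single bond, C8-C1 rises to a double bond and C1-C5 drops to a single bond. The one changed group stands on C6, on both sides: an isopropyl group, joined through its central carbon, in the isopropyl member; a 4-methoxyphenyl group, joined through a ring carbon, in the 4-methoxyphenyl member. So the group sits directly on an atom whose bonds change. In the 4-methoxyphenyl member the methoxy group is further off, across the six-membered ring from that ring carbon.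

Structures are not part of the comparison: reactants and products are the gas-phase ones in both media; a difference of 1.0 kcal/mol or less is too close to call; above that, the lower reaction energy is the more negative or less positive one; the level B3LYP-D3(BJ)/def2-SVP and electronic energy are common to the four reaction energies; both reaction energies are defined alike: the difference between the reactant and the product, each at its lowest located minimum, with the left-hand side subtracted.

In the gas phase the reaction energy of the isopropyl member is -12.3 kcal/mol and that of the 4-methoxyphenyl member -10.8 kcal/mol: a difference of 1.5 kcal/mol, and the isopropyl member lies lower.

The isopropyl member has a reaction energy of -12.7 kcal/mol in a conductor-like polarizable continuum model of acetonitrile, the 4-methoxyphenyl member one of -11.0 kcal/mol; the isopropyl member's reaction energy is the lower of the two, by 1.7 kcal/mol.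

On paper, the 4-methoxyphenyl member's reaction forwards and the isopropyl member's backwards add up to an exchange, whose energy is the 4-methoxyphenyl member's reaction energy less the isopropyl member's.

As the medium changes, the isopropyl member's reaction energy shifts by -0.4 kcal/mol, the 4-methoxyphenyl member's by -0.2 kcal/mol; the difference between the two changes by 0.2 kcal/mol, from +1.5 kcal/mol to +1.7 kcal/mol.

The count for this class covers 143 pairs built from 121 reactions: a reaction energy shifts by 0.4 kcal/mol in the median, a difference by 0.3 kcal/mol (sizes only); eight in ten differences change by 0.6 kcal/mol at most; ranking is possible in the gas phase for 64 pairs: in the conductor-like model of acetonitrile the ranking comes out the same in 52, opposite in none, too close to call in 12; this pair was itself counted.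

If the pair is a new one of this class, estimate the difference in the conductor-like model of acetonitrile by the one in the gas phase; eight times out of ten the two lie within 0.6 kcal/mol; the lower member stays the lower in 52 of 64 pairs that can be ranked; the 0.3 kcal/mol of a difference compares with 0.4 kcal/mol for a reaction energy on its own: larger, though not double; whether the continuum model is right in itself, these counts do not say.

Carried over unchanged, this pair's difference would be off by 0.2 kcal/mol, within the 0.6 kcal/mol allowed; the ranking is the same both times: the isopropyl member lies lower in the gas phase and in the conductor-like model of acetonitrile.

How often such an estimate holds was counted on some computed cases of the class; for further cases it may hold less often.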